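`[CH3:8][OH:7].C1CC1[N:9]=[CH2:3]>>[CH2:8]=[O:7].C1CC1[NH:9][CH3:3]`

`[CH3:8][OH:7].Fc1ccccc1[N:9]=[CH2:3]>>[CH2:8]=[O:7].Fc1ccccc1[NH:9][CH3:3]`

Read from left to right, both reactions drawn here are of one class: each is an uncatalysed transfer of two hydrogens from an alcohol to an imine.

The two structures differ at a single place, the group on N9: a cyclopropyl ring in the cyclopropyl member, a 2-fluorophenyl ring in the 2-fluorophenyl member. In the cyclopropyl member a carbon of the three-membered ring is bonded directly to N9. In the 2-fluorophenyl member a carbon of the six-membered ring is bonded directly to N9, and the fluorine stands on the neighbouring ring carbon. Everything else is shared by both members. The alcohol is methanol, with H8 among the three hydrogens on C8 and H7 on O7. The imine has a methylene end, C3, doubly bonded to N9. Two bonds break and two form: H8-C8 and O7-H7 break, H8-C3 and H7-N9 form. C8-O7 rises to a double bond, and C3-N9 drops to a single bond. The changed group sits on N9, a reacting atom that gains a bond to hydrogen; no bond of either ring forms or breaks. The products are formaldehyde, from C8 and O7, and a secondary amine in which N9 carries the former H7, its ring group and a methyl group built on C3.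

Both members' barriers are counted from the separated molecules; the geometries come from the gas phase for both media; two barriers that lie 1.0 kcal/mol or less apart count as too close to call; all barriers here are electronic energies from one level, B3LYP-D3(BJ)/def2-SVP.

The cyclopropyl member's barrier stands at 20.8 kcal/mol and the 2-fluorophenyl member's at 16.8 kcal/mol in the gas phase; the gap is 4.0 kcal/mol, and the lower barrier is the 2-fluorophenyl member's.

The barriers in a conductor-like polarizable continuum model of toluene are 21.6 kcal/mol for the cyclopropyl member and 17.9 kcal/mol for the 2-fluorophenyl member: the two lie 3.7 kcal/mol apart, and the 2-fluorophenyl member has the lower barrier.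

Going from the gas phase to the conductor-like model of toluene, the barrier of the cyclopropyl member moves by +0.8 kcal/mol, that of the 2-fluorophenyl member by +1.1 kcal/mol; the 2-fluorophenyl member's barrier less the cyclopropyl member's makes a gap of -4.0 kcal/mol before the change and of -3.7 kcal/mol after, a move of 0.3 kcal/mol.

Taking the counted pairs of the class together, 192 pairs of 189 reactions, a barrier's move has a median size of 0.8 kcal/mol, a gap's move one of 0.2 kcal/mol, and eight of ten gaps move by no more than 0.4 kcal/mol; the order that is called in the gas phase, in 103 pairs, stands in the conductor-like model of toluene in 88, is turned round in none and is too close to call in 15; this pair is one of those counted.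

With a further pair of the class in view, carry the gap over from the gas phase to the conductor-like model of toluene unchanged and allow 0.4 kcal/mol, which covers eight cases of ten; the barriers themselves move at least twice as far: 0.8 kcal/mol in the median against 0.2 kcal/mol; these numbers leave aside how near the continuum model comes to the truth.

This pair's gap moves by 0.3 kcal/mol, within the allowance of 0.4 kcal/mol; the 2-fluorophenyl member has the lower barrier in the gas phase and in the conductor-like model of toluene alike: the order holds.

How often such an estimate holds was counted on some computed cases of the class; for further cases it may hold less often.

On the same geometries the more reliable ωB97M-V/def2-TZVP gives gas-phase barriers of 32.1 kcal/mol for the cyclopropyl member and 28.1 kcal/mol for the 2-fluorophenyl member.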